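Two bonds carry the change in `N#Cc1ccc(/[CH:2]=[CH:5]\[O:3][CH2:6][CH:4]=[CH2:7])cc1`: C2-C7 forms and O3-C6 breaks. The product is `N#Cc1ccc([C@@H:2]([CH2:7][CH:4]=[CH2:6])[CH:5]=[O:3])cc1`.

What happens to the bonds between them? As drawn, C5-O3 rises to a double bond and C6-C4 rises to a double bond. C2-C5 drops to a single bond, and C4-C7 drops to a single bond. The cyano group and its benzene ring are drawn alike on both sides, and C2 becomes a stereocentre bearing the aryl ring, the aldehyde carbon C5 and the allyl chain.

What shape do the reacting atoms take at the saddle point? There C2, C5, O3, C6, C4 and C7 form a ring of six atoms, and its shape is a boat. This saddle point and the minima on both sides of it were optimised at B3LYP-D3(BJ)/def2-SVP in the gas phase; each of the other levels is a single point on those structures.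

How high is the barrier, and how does the number depend on the level chosen? A convention comes before any energy: unless something else is named, an energy here is an electronic energy at B3LYP-D3(BJ)/def2-SVP in the gas phase, and a barrier is counted from the reactant at its lowest located minimum.

For the geometry's own level the calculation gives a barrier of 28.9 kcal/mol in electronic energy above the reactant at its lowest located minimum at B3LYP-D3(BJ)/def2-SVP in the gas phase. What do the other levels give, taken by name? One of them yields a barrier of 33.7 kcal/mol in electronic energy above the reactant at its lowest located minimum at B3LYP/def2-SVP//B3LYP-D3(BJ)/def2-SVP in the gas phase. The next has a barrier of 27.4 kcal/mol in electronic energy above the reactant at its lowest located minimum at B3LYP-D3(BJ)/def2-TZVP//B3LYP-D3(BJ)/def2-SVP in the gas phase. Then comes a barrier of 35.9 kcal/mol in electronic energy above the reactant at its lowest located minimum at M06-2X/6-311+G(d,p)//B3LYP-D3(BJ)/def2-SVP in the gas phase. The remaining single point gives a barrier of 36.6 kcal/mol in electronic energy above the reactant at its lowest located minimum at ωB97X-D/def2-SVP//B3LYP-D3(BJ)/def2-SVP in the gas phase.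

Where does the product lie against the reactant? The optimisation level has a reaction energy in electronic energy between the separate, relaxed molecules of the two sides at B3LYP-D3(BJ)/def2-SVP in the gas phase that comes to -11.7 kcal/mol. In the same order of levels, there is a reaction energy in electronic energy between the separate, relaxed molecules of the two sides at B3LYP/def2-SVP//B3LYP-D3(BJ)/def2-SVP in the gas phase that comes to -8.3 kcal/mol. Beside it stands a reaction energy in electronic energy between the separate, relaxed molecules of the two sides at B3LYP-D3(BJ)/def2-TZVP//B3LYP-D3(BJ)/def2-SVP in the gas phase that comes to -11.7 kcal/mol. Next is a reaction energy in electronic energy between the separate, relaxed molecules of the two sides at M06-2X/6-311+G(d,p)//B3LYP-D3(BJ)/def2-SVP in the gas phase that comes to -13.6 kcal/mol. The list closes with a reaction energy in electronic energy between the separate, relaxed molecules of the two sides at ωB97X-D/def2-SVP//B3LYP-D3(BJ)/def2-SVP in the gas phase that comes to -14.9 kcal/mol.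

How does each barrier stand against that of the geometry's own level? Set against B3LYP-D3(BJ)/def2-SVP, B3LYP/def2-SVP//B3LYP-D3(BJ)/def2-SVP raises the barrier, counted from the reactant at its lowest located minimum, by 4.8 kcal/mol, both in electronic energy in the gas phase. Set against B3LYP-D3(BJ)/def2-SVP, B3LYP-D3(BJ)/def2-TZVP//B3LYP-D3(BJ)/def2-SVP lowers the barrier, counted from the reactant at its lowest located minimum, by 1.5 kcal/mol, both in electronic energy in the gas phase. Set against B3LYP-D3(BJ)/def2-SVP, M06-2X/6-311+G(d,p)//B3LYP-D3(BJ)/def2-SVP raises the barrier, counted from the reactant at its lowest located minimum, by 7.0 kcal/mol, both in electronic energy in the gas phase. Set against B3LYP-D3(BJ)/def2-SVP, ωB97X-D/def2-SVP//B3LYP-D3(BJ)/def2-SVP raises the barrier, counted from the reactant at its lowest located minimum, by 7.7 kcal/mol, both in electronic energy in the gas phase.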